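The bonds to be made and broken stand in `COC[C:8](=[CH2:2])[CH2:7][N:6]=[N+:5]=[N-:9]>>COC[C:8]([CH2:2][N:9]=[N+:5]=[N-:6])=[CH2:7]`: N9-C2 forms and N6-C7 breaks. As drawn, from left to right, this step is a [3,3]-sigmatropic shift of an allylic azide (Winstein rearrangement). The molecules on the two sides of this step are the same, though atoms have changed places: the step is degenerate. The reactant is an allylic azide in which the azide group is attached through N6 to the methylene carbon C7, with N5 as its central nitrogen, bearing the formal positive charge, and N9 as its terminal nitrogen, bearing the formal negative charge. C7 is bonded to C8, and C8 carries a methoxymethyl group and a double bond to the methylene end C2. In the product the azide group is attached through N9 to C2, and N6 is the terminal nitrogen with the formal negative charge. C8-C2 drops to a single bond and C7-C8 rises to a double bond, with C7 as the new methylene end. A solvent model enters by single points alone, on the geometries optimised in the gas phase; barriers are heights above the reactant at its lowest located minimum; one level serves throughout, B3LYP-D3(BJ)/def2-SVP, and the energies are electronic. In the gas phase this step's barrier is 25.5 kcal/mol; in a conductor-like polarizable continuum model of toluene it is 24.8 kcal/mol; that makes a shift of -0.7 kcal/mol. With 140 steps of this class counted, the barrier shifts by a median of -0.9 kcal/mol, in eight of ten steps by -1.4 kcal/mol to -0.4 kcal/mol; this step, itself counted, lies within that span. With a further step of the class in view, take 0.9 kcal/mol off the value in the gas phase, and the result estimates that step's barrier in the conductor-like model of toluene; the margin that goes with the estimate is 0.5 kcal/mol, the span's greatest distance from the median; the margin speaks of the shift alone and leaves open whether the continuum model is right; with 0.5 kcal/mol of margin on 0.9 kcal/mol, eight cases of ten share the sign of the shift, while its size runs from -1.4 kcal/mol to -0.4 kcal/mol. For the step at hand, 25.5 kcal/mol less 0.9 kcal/mol gives 24.6 kcal/mol, while the conductor-like model of toluene gives 24.8 kcal/mol; the two lie 0.2 kcal/mol apart, inside the margin; had nothing been taken off, 0.7 kcal/mol would lie between the two.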